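`CO[C:5]1=[C:2](C(C)(C)C)[CH2:6][C:8](=O)[O:3][CH2:4]1`

What becomes of the bonds C6-C8 and C4-O3 in `CO[C:5]1=[C:2](C(C)(C)C)[CH2:6][C:8](=O)[O:3][CH2:4]1>>CO[C:5]([C:2](C(C)(C)C)=[CH2:6])=[CH2:4].O=[C:8]=[O:3]`, and which bonds take their place?

The step drawn here, read from left to right, is a retro-hetero-Diels-Alder loss of carbon dioxide from a 3,6-dihydro-2-pyranone to a diene.

C6-C8 and C4-O3 are the two bonds that break, and no new bond joins two atoms that were apart. The reactant is a six-membered ring of C5, C2, C6, C8, O3 and C4, joined in that sequence, with a double bond between C5 and C2. C5 bears a methoxy group and C2 a tert-butyl group. C6 and C4 are methylene carbons, and C8 is the carbon of the ester group, with a doubly bonded oxygen beside ring atom O3. C6-C2 rises to a double bond, and C5-C4 rises to a double bond. C2-C5 drops to a single bond. The diene is the open chain of four carbons C6, C2, C5 and C4, with methylene ends at C6 and C4. O3-C8 rises to a double bond, and carbon dioxide is C8 with its two oxygens, one of them O3.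

The level is B3LYP-D3(BJ)/def2-SVP throughout, and the kind of energy is electronic; the structures are the gas-phase ones throughout, and a solvent model is laid on them in single-point calculations; every barrier is taken from the reactant at its lowest located minimum. This step's barrier is 36.3 kcal/mol in the gas phase and 33.4 kcal/mol in a conductor-like polarizable continuum model of acetonitrile, and the shift is -2.9 kcal/mol. With 493 steps of this class counted, the barrier shifts by a median of -2.4 kcal/mol, in eight of ten steps by -4.2 kcal/mol to -0.8 kcal/mol; this step is one of the counted; it lies within that span. Turning to a further step of this class, the barrier in the gas phase less 2.4 kcal/mol serves as the estimate of the one in the conductor-like model of acetonitrile; that estimate has a margin of 1.8 kcal/mol (so far does the span reach from its median); the margin tells how well the one medium's barrier can stand in for the other's, nothing on the continuum model's accuracy; with 1.8 kcal/mol of margin on 2.4 kcal/mol, eight cases of ten share the sign of the shift, while its size runs from -4.2 kcal/mol to -0.8 kcal/mol. This step's barrier by the rule is 36.3 kcal/mol less 2.4 kcal/mol, which is 33.9 kcal/mol, beside 33.4 kcal/mol computed in the conductor-like model of acetonitrile; the gap, 0.5 kcal/mol, lies inside the margin; the barrier in the gas phase, left as it is, lies 2.9 kcal/mol from the value computed in the conductor-like model of acetonitrile.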